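`FC(F)(F)c1cccc([C:4](=[S:8])[O:1][c:9]2ccccc2)c1`

Student: When people quote the barrier of one step, which number do they mean, and how many numbers are there to choose from?

Tutor: Let us begin with the bonds C9-S8 and C9-O1 in `FC(F)(F)c1cccc([C:4](=[S:8])[O:1][c:9]2ccccc2)c1>>FC(F)(F)c1cccc([C:4]([S:8][c:9]2ccccc2)=[O:1])c1`. C9-S8 forms and C9-O1 breaks. On the left, C4 is double-bonded to S8 and single-bonded to O1, and O1 is bonded to C9 of the phenyl ring. On the right, that same ring is bonded through C9 to S8. O1 and S8 are both bonded to C4, and the drawing shows what happens between them: C4-S8 drops to a single bond and O1-C4 rises to a double bond. The ring with the trifluoromethyl group is bonded to C4 on both sides.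

The step drawn here, read from left to right, is a 1,3 shift of an aryl group from oxygen to sulfur in O-aryl thiono compounds.

Three questions are open now. How high is the saddle point between these two structures? Does that figure change with the kind of energy we quote? And does it change with the level of theory?

To answer them we need a common footing: energies are given in electronic energy at ωB97M-V/def2-TZVP//B3LYP-D3(BJ)/def2-SVP in the gas phase and a barrier is counted from the reactant at its lowest located minimum, unless something else is named. On that footing, the calculation finds a barrier that comes to 44.0 kcal/mol above the reactant at its lowest located minimum, in electronic energy at ωB97M-V/def2-TZVP//B3LYP-D3(BJ)/def2-SVP in the gas phase.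

Now take the kinds of energy one at a time, beginning from that bare electronic value. The zero-point term comes in next, and the step then has a barrier that comes to 42.2 kcal/mol above the reactant at its lowest located minimum, in electronic energy with zero-point energy at ωB97M-V/def2-TZVP//B3LYP-D3(BJ)/def2-SVP in the gas phase. With enthalpy, we arrive at a barrier that comes to 42.1 kcal/mol above the reactant at its lowest located minimum, in enthalpy at ωB97M-V/def2-TZVP//B3LYP-D3(BJ)/def2-SVP in the gas phase. The free energy brings us to a barrier that comes to 43.3 kcal/mol above the reactant at its lowest located minimum, in free energy (harmonic, 1 atm) at ωB97M-V/def2-TZVP//B3LYP-D3(BJ)/def2-SVP in the gas phase. The same comparison can be made at the level of the geometries, where at B3LYP-D3(BJ)/def2-SVP in the gas phase, free energy (harmonic, 1 atm) in place of electronic energy moves the barrier, counted from the reactant at its lowest located minimum, by 0.7 kcal/mol: the two values count as about the same.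

The low modes can be treated in a second way, and the step then shows a barrier that comes to 42.6 kcal/mol above the reactant at its lowest located minimum, in free energy (low modes after Grimme, 1 atm) at ωB97M-V/def2-TZVP//B3LYP-D3(BJ)/def2-SVP in the gas phase. One choice remains. The standard state of a free energy names the reference pressure or concentration at which each species is counted. On the concentration scale, the harmonic treatment yields a barrier that comes to 43.3 kcal/mol above the reactant at its lowest located minimum, in free energy (harmonic, 1 M) at ωB97M-V/def2-TZVP//B3LYP-D3(BJ)/def2-SVP in the gas phase. With the low modes treated the second way, that scale yields a barrier that comes to 42.6 kcal/mol above the reactant at its lowest located minimum, in free energy (low modes after Grimme, 1 M) at ωB97M-V/def2-TZVP//B3LYP-D3(BJ)/def2-SVP in the gas phase.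

Next, hold the geometries fixed and change the method of the energy alone. Level after level on the same structures (the saddle point and the minima on both sides, from B3LYP-D3(BJ)/def2-SVP), the barrier in electronic energy above the reactant at its lowest located minimum in the gas phase reads 42.5 kcal/mol at B3LYP-D3(BJ)/def2-SVP, 48.0 kcal/mol at M06-2X/6-31G(d), 43.6 kcal/mol at PBE0-D3(BJ)/def2-SVP and 44.0 kcal/mol at ωB97M-V/def2-TZVP.

Each comparison can also start from the level that produced the geometries. Going from B3LYP-D3(BJ)/def2-SVP to M06-2X/6-31G(d)//B3LYP-D3(BJ)/def2-SVP, in electronic energy in the gas phase, raises the barrier, counted from the reactant at its lowest located minimum, by 5.5 kcal/mol. Going from B3LYP-D3(BJ)/def2-SVP to PBE0-D3(BJ)/def2-SVP//B3LYP-D3(BJ)/def2-SVP, in electronic energy in the gas phase, raises the barrier, counted from the reactant at its lowest located minimum, by 1.1 kcal/mol.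

Finally, where does the step lead? The rearrangement has a -9.2 kcal/mol reaction energy between the minima at the two ends of the path, in electronic energy at B3LYP-D3(BJ)/def2-SVP in the gas phase. It also has a -11.1 kcal/mol reaction energy between the minima at the two ends of the path, in electronic energy at ωB97M-V/def2-TZVP//B3LYP-D3(BJ)/def2-SVP in the gas phase.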